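Two reactions to keep straight, the methoxy member and then the propanoyl member: `CO[C:9]1=[CH:1][O:3][C:7]1(C)C>>CO[C:9]([CH:1]=[O:3])=[C:7](C)C` and `CCC(=O)[C:9]1=[CH:1][O:3][C:7]1(C)C>>CCC(=O)[C:9]([CH:1]=[O:3])=[C:7](C)C`. Taken from left to right as drawn, the one reaction is a four-electron ring opening of a 2H-oxete and so is the other.

One change separates the two: the group on C9 is methoxy in the methoxy member and propanoyl in the propanoyl member. The left-hand side of each member is a four-membered ring of three carbons and one oxygen. The right-hand side of each is an open chain carrying an aldehyde group. Now the labels, which apply to both members. The ring runs C9, C1, O3, C7 and back to C9. O3-C7 breaks, and no new pair of atoms is joined on the right-hand side. O3-C1 rises to a double bond, and these two atoms are the aldehyde group's carbon and oxygen. C9-C7 rises to a double bond. C1-C9 drops to a single bond. The changed group sits directly on C9 on both sides: on an atom whose bonds change, and next to C1 and C7. In the methoxy member the group's oxygen is the atom attached to C9. In the propanoyl member its carbonyl carbon is attached there, and the carbonyl oxygen and the ethyl end stand further off.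

A difference of 1.0 kcal/mol or less is too close to call; above that, the lower reaction energy is the more negative or less positive one; either member's reaction energy is a difference between the reactant and the product, each at its lowest located minimum: right-hand side less left-hand side; what is compared throughout is the electronic reaction energy in the gas phase; the four numbers rest on the structures optimised at B3LYP-D3(BJ)/def2-SVP. At B3LYP-D3(BJ)/def2-SVP the reaction energy of the methoxy member is -26.2 kcal/mol and that of the propanoyl member -16.0 kcal/mol; the methoxy member's reaction energy is the lower of the two, by 10.2 kcal/mol. For the reaction energy at B3LYP-D3(BJ)/def2-TZVP the calculation returns -26.3 kcal/mol for the methoxy member and -16.6 kcal/mol for the propanoyl member; the two differ by 9.7 kcal/mol, with the methoxy member the lower. The difference, the propanoyl member's reaction energy less the methoxy member's, is itself a reaction energy: that of a formal exchange, the propanoyl member's reaction run forwards and the methoxy member's run backwards. The methoxy member's reaction energy shifts by -0.1 kcal/mol between B3LYP-D3(BJ)/def2-SVP and B3LYP-D3(BJ)/def2-TZVP; the propanoyl member's shifts by -0.6 kcal/mol: the difference goes from +10.2 kcal/mol to +9.7 kcal/mol, a change of 0.5 kcal/mol. From 264 reactions of this class 368 pairs were formed and counted: signs aside, the median is 0.9 kcal/mol for a reaction energy's shift and 0.6 kcal/mol for a difference's change, and 1.2 kcal/mol bounds the change in eight pairs out of ten; a lower member is named at B3LYP-D3(BJ)/def2-SVP in 303 pairs; at B3LYP-D3(BJ)/def2-TZVP that member stays lower in 286, gives way in none, and the call is too close in 17; this pair is part of that count. For a pair of the class that was not counted, no correction is applied: the difference at B3LYP-D3(BJ)/def2-SVP is taken over at B3LYP-D3(BJ)/def2-TZVP, and eight times out of ten that misses by 1.2 kcal/mol or less; the lower member stays the lower in 286 of 303 pairs that can be ranked; one reaction energy alone shifts by 0.9 kcal/mol in the median, more than the 0.6 kcal/mol of a difference but short of double; the 1.2 kcal/mol reflects how the differences scatter, not how accurate either level is. In this pair the difference changes by 0.5 kcal/mol, within the rule's 1.2 kcal/mol; the ranking is the same both times: the methoxy member lies lower at B3LYP-D3(BJ)/def2-SVP and at B3LYP-D3(BJ)/def2-TZVP.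

How often such an estimate holds was counted on some computed cases of the class; for further cases it may hold less often.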